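`[CH2:1]=[CH:2][CH:9]=[CH2:8].NC(=O)[CH:6]=[CH2:7]`

The ring in which the bonds change has six atoms at the saddle point: the reacting atoms C1, C2, C9, C8, C6 and C7, drawn here in `[CH2:1]=[CH:2][CH:9]=[CH2:8].NC(=O)[CH:6]=[CH2:7]>>NC(=O)[C@H:6]1[CH2:8][CH:9]=[CH:2][CH2:1][CH2:7]1`.

As drawn, from left to right, this step is a Diels-Alder reaction.

What are the two molecules? The diene `[CH2:1]=[CH:2][CH:9]=[CH2:8]` is butadiene, a chain of four carbons with methylene ends C1 and C8. The dienophile `[CH2:7]=[CH:6]C(N)=O` is acrylamide: C6 bears the carbamoyl group and one hydrogen, and C7 is a methylene end. The transition state is endo, with the amide carbonyl group s-cis to the C7-C6 double bond.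

Which bonds change? Two bonds form, C1-C7 and C8-C6. C1-C2, C9-C8 and C7-C6 each drop to a single bond, and C2-C9 rises to a double bond.

What is new in the product `NC(=O)[C@H:6]1[CH2:8][CH:9]=[CH:2][CH2:1][CH2:7]1`? It holds a new carbocycle of six members. C1, C7 and C8 are now ring methylene groups, C2 and C9 each keep one hydrogen, and C6 is a stereocentre.

The two barriers told here count from the separated molecules; in this class two molecules meet at the saddle point; all at B3LYP-D3(BJ)/def2-SVP, geometries and harmonic frequencies too, as ideal gases at 298.15 K and 1 atm each. Zero-point energy, thermal enthalpy and entropy all change on the way up; the first two changes, and minus the temperature times the third, make the electronic barrier a free energy of activation. This step's barrier: 11.4 kcal/mol in electronic energy, 25.9 kcal/mol in free energy; the correction is +14.5 kcal/mol. Taken alone the entropy term amounts to +13.5 kcal/mol; joining two freely moving molecules into one unit at the saddle point trades translation and rotation for vibration. In the 3,917 steps counted for this class the median correction is +15.0 kcal/mol, four in five from +14.2 kcal/mol to +15.8 kcal/mol; this step's correction lies inside that range. An estimate for a further step of the class: its electronic barrier and 15.0 kcal/mol on top, give or take 0.8 kcal/mol; at least four counted steps in five bear that out. The rule's answer for this step is 26.4 kcal/mol, the calculated barrier 25.9 kcal/mol; they part by 0.5 kcal/mol: inside the margin.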